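Take the drawing first: `CC(=O)[N-:9]/[N+:5](C)=[N:4]/C(F)(F)F.FC(F)[C:3]#[CH:6]>>CC(=O)[N:9]1[N:5](C)[N:4](C(F)(F)F)[CH:6]=[C:3]1C(F)F`. Which groups sit where? On the left stands `CC(=O)[N-:9]/[N+:5](C)=[N:4]/C(F)(F)F`, with an acetyl group on N9, a methyl group on N5 and a trifluoromethyl group on N4. N9 carries the formal negative charge, and N5 the formal positive one. In the alkyne, C6 bears hydrogen and C3 bears the difluoromethyl group. Two new bonds are drawn, N4-C6 and N9-C3, and they close a five-membered ring in the product.

What is changed? In the chloro member the alkyne is `[CH:6]#[C:3]Cl`, with chlorine in place of the difluoromethyl group on C3. You are changing a group directly on an atom that gains a bond.

What would you expect from the structures alone? The forecaster reasoned that N9 would be the nucleophilic end of the dipole. It argued that the barrier would depend mainly on how well the alkyne accepts electron density at C3. The forecaster thought chlorine would polarize the triple bond and leave C3 well matched to N9. It judged that the difluoromethyl group would work through the sigma bonds alone, and that its activation would be weaker. The forecaster expected the fluorines of that group to turn away from the acetyl group at some expense in energy. The forecaster concluded that the chloro member would have the lower barrier, and it guessed a figure for the gap.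

Now the energies. The level is ωB97M-V/def2-TZVP//B3LYP-D3(BJ)/def2-SVP in the gas phase and the energies are given in electronic energy, unless something else is named; a barrier is counted from the separated molecules. The blind forecast that the chloro member would have the lower barrier does not hold: the barrier in electronic energy above the separated molecules at ωB97M-V/def2-TZVP//B3LYP-D3(BJ)/def2-SVP in the gas phase for the difluoromethyl member, 9.7 kcal/mol, is lower than that for the chloro member, 16.1 kcal/mol. As for the size of the gap, the blind forecast of 2.0 kcal/mol for the gap by which the chloro member would lie below the other, both barriers taken in electronic energy above the separated molecules at ωB97M-V/def2-TZVP//B3LYP-D3(BJ)/def2-SVP in the gas phase, came out 8.4 kcal/mol too large. Set side by side in the calculation, the barrier in electronic energy above the separated molecules at ωB97M-V/def2-TZVP//B3LYP-D3(BJ)/def2-SVP in the gas phase of the difluoromethyl member lies 6.4 kcal/mol below that of the chloro member.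

Now look at each transition state. The group you changed stands on C3. The bond to ask about now is N9-C3. How long is it? N9-C3 at the transition state of the difluoromethyl member, 2.19 Å, is shorter than that bond at the transition state of the chloro member, 2.30 Å. What about N4-C6, at the other end of the alkyne? Hold it against its partner inside each member. N9-C3 at the transition state of the chloro member, 2.30 Å, is longer than N4-C6, 2.11 Å. N4-C6 at the transition state of the difluoromethyl member, 2.14 Å, is shorter than N9-C3, 2.19 Å.

How far have the bonds come? The bond orders are of Wiberg's kind, in the IAO basis, at B3LYP-D3(BJ)/def2-SVP. At the transition state of the difluoromethyl member, N4-C6 and N9-C3 are about equally far along. Across the pair, the mean share of their change in bond order that the two forming bonds have made at the transition state of the chloro member, 29%, and that at the transition state of the difluoromethyl member, 30%, are about the same. The transition state is early in both members. How evenly do the two bonds change? The synchronicity at the transition state of the difluoromethyl member, 0.93, is larger than that at the transition state of the chloro member, 0.85.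

Where does the step end? The reaction energy in electronic energy between the separate, relaxed molecules of the two sides at ωB97M-V/def2-TZVP//B3LYP-D3(BJ)/def2-SVP in the gas phase for the difluoromethyl member, -70.3 kcal/mol, is lower than that for the chloro member, -64.3 kcal/mol. One more pair of barriers remains. With the geometries' own method, the barrier in electronic energy above the separated molecules at B3LYP-D3(BJ)/def2-SVP in the gas phase for the difluoromethyl member, 3.6 kcal/mol, is lower than that for the chloro member, 9.9 kcal/mol.

Does the barrier go along with the N9-C3 distance at the transition state? In this pair the lower barrier in electronic energy above the separated molecules at ωB97M-V/def2-TZVP//B3LYP-D3(BJ)/def2-SVP in the gas phase goes with the shorter N9-C3 distance at the transition state.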